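Which bonds have to be made and broken in `[H]/N=[C:3](\C)[CH:8](C)[C-:4]=[NH2+:1]>>[H]/N=[C:3](C)/[C:4]([NH2:1])=[CH:8]/C`, and how high is the barrier of this step?

In this step a carbon-carbon bond forms, a carbon-carbon bond breaks, a carbon-carbon single bond becomes a double bond and a carbon-nitrogen double bond becomes a single bond; the steps of its class, steps that start from one molecule, taken from a public data set and computed anew, all share this pattern of bonds between the same elements. For the class it counts which bonds change and which of them share an atom, nothing else in the molecule; no member has more than 10 non-hydrogen atoms.

C4-C3 has to be made and C3-C8 has to be broken. The reactant is an open chain in which C8 stands between C3 and C4. C3 carries a methyl group and an imine nitrogen with one hydrogen, joined by a double bond. C8 carries one hydrogen and a methyl group. C4 has two neighbours, C8 and N1, and no hydrogen; it bears the formal negative charge. N1 has two hydrogens and bears the formal positive charge, and a double bond joins it to C4. At the saddle point C3, C4 and C8 form a three-membered ring, and N1 lies outside it. C4-N1 drops to a single bond and C4-C8 rises to a double bond. The product is neutral as drawn: C4 now bears C3, an amino group at N1 and the double bond to C8.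

Gas phase, electronic energies, barriers from the minimum at the reactant end of the path; the geometries come from B3LYP-D3(BJ)/def2-SVP. This step's barrier is 29.1 kcal/mol at M06-2X/def2-TZVP and 31.4 kcal/mol at ωB97M-V/def2-TZVP: it moves by +2.3 kcal/mol. For that change the class's median is +2.1 kcal/mol over 137 steps computed alike; eight of ten lie between +1.2 kcal/mol and +2.8 kcal/mol; this step lies inside that span. The rule to carry over to a next step of this class computed alike: barrier at M06-2X/def2-TZVP plus the class's median gives the barrier at ωB97M-V/def2-TZVP, within 0.9 kcal/mol for eight of ten or more of the steps counted. If nothing is added, this step's barrier at M06-2X/def2-TZVP is 2.3 kcal/mol off the one at ωB97M-V/def2-TZVP; adding the median gives 31.2 kcal/mol and leaves 0.2 kcal/mol: within the allowance. This step belongs to the 137 steps counted.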